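Look at this reaction with me: `CC[C:3](=[O:8])[CH-:4][N+:9]#[C:1]COC(C)=O>>CC[c:3]1[o:8][c:1](COC(C)=O)[n:9][cH:4]1`. What sits around the reacting atoms on the left? C3 carries an ethyl group and a double bond to O8. Its neighbour C4 bears one hydrogen and the negative formal charge, and it is joined to N9, which bears the positive formal charge. N9 has a triple bond to C1, and C1 carries a methylene group with an acetate ester on it. So the chain runs O8, C3, C4, N9, C1, and its two ends are the atoms that meet.

Now the right-hand side. The product has a five-membered ring holding one oxygen and one nitrogen. The step drawn here, read from left to right, is a ring closure of a C-acyl nitrile ylide to an oxazole.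

What must change? C1-O8 forms. C3-O8 drops to a single bond, and C4-C3 gains double-bond character. C1-N9 is drawn triple on the left and as a ring bond on the right.

That leaves three questions for you. How high is the barrier to this closure? From which point do you count it? And what becomes of the number when you change the level of theory?

Let us fix the terms: energies are given in electronic energy at ωB97M-V/def2-TZVP//B3LYP-D3(BJ)/def2-SVP in the gas phase and a barrier is counted from the reactant at its lowest located minimum, unless something else is named. The calculation gives a barrier that comes to 3.6 kcal/mol in electronic energy above the reactant at its lowest located minimum at ωB97M-V/def2-TZVP//B3LYP-D3(BJ)/def2-SVP in the gas phase.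

What about the starting point? The reactant is one molecule, so the choice lies between two of its minima. Count the same saddle point from the other one, and you have a barrier that comes to 2.6 kcal/mol in electronic energy above the minimum at the reactant end of the path at ωB97M-V/def2-TZVP//B3LYP-D3(BJ)/def2-SVP in the gas phase.

Next, hold the geometries still and change the level. One set of structures, the saddle point and the minima on both sides as optimised at B3LYP-D3(BJ)/def2-SVP, gives a barrier in electronic energy above the reactant at its lowest located minimum in the gas phase of 5.2 kcal/mol at B3LYP-D3(BJ)/def2-SVP, 4.1 kcal/mol at B3LYP/6-31G(d), 4.9 kcal/mol at B3LYP-D3(BJ)/def2-TZVP, 5.9 kcal/mol at M06-2X/6-31G(d) and 3.6 kcal/mol at ωB97M-V/def2-TZVP.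

How does each of these stand against the level that made the geometries? Set against B3LYP-D3(BJ)/def2-SVP, B3LYP/6-31G(d)//B3LYP-D3(BJ)/def2-SVP lowers the barrier, counted from the reactant at its lowest located minimum, by 1.1 kcal/mol; both barriers are in electronic energy in the gas phase. Next, set against B3LYP-D3(BJ)/def2-SVP, B3LYP-D3(BJ)/def2-TZVP//B3LYP-D3(BJ)/def2-SVP moves the barrier, counted from the reactant at its lowest located minimum, by 0.3 kcal/mol: the two values count as about the same; both barriers are in electronic energy in the gas phase. And set against B3LYP-D3(BJ)/def2-SVP, M06-2X/6-31G(d)//B3LYP-D3(BJ)/def2-SVP moves the barrier, counted from the reactant at its lowest located minimum, by 0.7 kcal/mol: the two values count as about the same; both barriers are in electronic energy in the gas phase.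

Where does the step lead? It ends in the oxazole ring. The step has a reaction energy of -44.9 kcal/mol in electronic energy between the minima at the two ends of the path at ωB97M-V/def2-TZVP//B3LYP-D3(BJ)/def2-SVP in the gas phase. The same path also has a reaction energy of -37.5 kcal/mol in electronic energy between the minima at the two ends of the path at B3LYP-D3(BJ)/def2-SVP in the gas phase.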